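At the reactant end of the path stands a single molecule, `C=[N+](c1ccccc1)[C-](C#N)C(C)=O`. The step as drawn, with its reacting atoms labelled, is `C[C:2]([C-:7](C#N)[N+:4](c1ccccc1)=[CH2:8])=[O:9]>>C[C:2]1=[C:7](C#N)[N:4](c2ccccc2)[CH2:8][O:9]1`. The step drawn here, read from left to right, is a ring closure of an acyl azomethine ylide to a 4-oxazoline.

Read the left side atom by atom. N4 carries the phenyl ring and the formal positive charge, and it is double-bonded to C8, a methylene end. C7 carries the formal negative charge and the cyano group, and it is joined to N4 on one side and to C2 on the other. C2 belongs to the acetyl group: it bears a methyl group and is double-bonded to O9. The chain C8, N4, C7, C2, O9 has a methylene carbon at one end and a carbonyl oxygen at the other.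

The right side holds a five-membered ring with one oxygen and one nitrogen among its atoms. The new bond is C8-O9, which closes that ring. In the same step N4-C8 drops to a single bond, C2-O9 drops to a single bond, and C7-C2 rises to a double bond. The phenyl ring stays on N4 and the cyano group stays on C7.

Two conventions carry what comes next. Unless something else is named, an energy here is an electronic energy at B3LYP-D3(BJ)/def2-SVP in the gas phase and a barrier is counted from the minimum at the reactant end of the path. By bond order is meant the Wiberg bond order in the IAO basis. Along the path the bonds change in one stage.

The pair to follow is C8 and O9, the two ends of that chain. How far apart do they stand on the way up to the transition state? At 25% of the stretch of the path in which the bonds change, the electronic energy at B3LYP-D3(BJ)/def2-SVP in the gas phase is 5.5 kcal/mol above the minimum at the reactant end of the path, with C8-O9 at 2.30 Å (bond order 0.21).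

Where does the transition state lie? 48% of the stretch of the path in which the bonds change lies before the transition state.

How far has the bond between C8 and O9 come there? Early or late is judged here by the bond order: the forming bond has come 31% of its way at the transition state (early under 40%, late over 60%), which makes it early; the place on the way, in per cent of the stretch, is a second measure.

How high is that transition state? The calculation finds a barrier that comes to 6.3 kcal/mol above the minimum at the reactant end of the path, in electronic energy at B3LYP-D3(BJ)/def2-SVP in the gas phase, and beside it stands a barrier that comes to 4.9 kcal/mol above the minimum at the reactant end of the path, in electronic energy at ωB97M-V/def2-TZVP//B3LYP-D3(BJ)/def2-SVP in the gas phase.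

Where along the stretch does C8-O9 pass the middle of its change? C8-O9 reaches half of its change at 63% of the stretch of the path in which the bonds change.

Which bond order does C8-O9 reach towards the close of the stretch? At 96% of the stretch of the path in which the bonds change, the electronic energy at B3LYP-D3(BJ)/def2-SVP in the gas phase is 5.2 kcal/mol below the minimum at the reactant end of the path, with C8-O9 at 1.50 Å (bond order 0.86). From the point at 96% of that stretch the energy has 2.8 kcal/mol yet to fall to the minimum at the product end of the path. The calculation gives a reaction energy of -8.0 kcal/mol between the minima at the two ends of the path, in electronic energy at B3LYP-D3(BJ)/def2-SVP in the gas phase.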